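The reaction as drawn, `COC(=O)[c:7]1[n:4][n:9][n:6](COC(C)=O)[n:2]1>>COC(=O)[C:7]#[N+:2][N-:6]COC(C)=O.[N:4]#[N:9]`, places a methyl ester group on C7, bonded through its carbonyl carbon, and on N6 a methylene group whose other bond runs to the oxygen of an acetate. As drawn, from left to right, this step is a loss of dinitrogen from a 2-substituted tetrazole to a nitrile imine. The left side holds one molecule, `COC(=O)[c:7]1[n:4][n:9][n:6](COC(C)=O)[n:2]1`, with a five-membered ring of one carbon and four nitrogen atoms. In that ring, C7 is bonded to N2 and N4, N6 is bonded to N2 and N9, and N4 is bonded to N9. The right side holds two molecules. One is `COC(=O)[C:7]#[N+:2][N-:6]COC(C)=O`, an open chain. The other is `[N:4]#[N:9]`, dinitrogen, made of N4 and N9 alone. Two bonds break: C7-N4 and N6-N9. No bond on the right side joins atoms that were unconnected on the left. What is new lies in the drawn multiplicity: C7-N2 is a triple bond in the chain, and N4-N9 is a triple bond in dinitrogen. In the chain, C7 has two neighbours, the ester carbonyl carbon and N2, and N6 has two, N2 and the methylene carbon. N2 bears a positive formal charge and N6 a negative one, whereas the left side is drawn with no formal charges. Each reaction energy is taken between the separate, relaxed molecules of the two sides; the energies are electronic, in the gas phase; one set of geometries, optimised at B3LYP-D3(BJ)/def2-SVP, serves both levels. This step's reaction energy is 17.1 kcal/mol at B3LYP-D3(BJ)/def2-SVP and 10.7 kcal/mol at B3LYP-D3(BJ)/def2-TZVP; that is a shift of -6.4 kcal/mol. Within the class, over 274 counted steps, the same change of level shifts the reaction energy by -7.1 kcal/mol in the median, by -7.6 kcal/mol to -6.4 kcal/mol in eight of ten; this step, one of those counted, lies at the upper end of that span. For a further step of this class, the class's rule gives that step's reaction energy at B3LYP-D3(BJ)/def2-TZVP as the one at B3LYP-D3(BJ)/def2-SVP less 7.1 kcal/mol, allowing 0.7 kcal/mol (how far that span reaches from its median); that margin is on the change of level alone. This step by the rule: 17.1 kcal/mol less 7.1 kcal/mol comes to 10.0 kcal/mol, where B3LYP-D3(BJ)/def2-TZVP gives 10.7 kcal/mol; the difference, 0.7 kcal/mol, is inside the margin.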